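Look at the groups in `C[C:4](C)=[S+:7][O-:6].CC/[CH:1]=[CH:5]/C=O>>CC[C@@H:1]1[O:6][S:7][C:4](C)(C)[C@H:5]1C=O`. C4 carries two methyl groups and is joined by a double bond to S7, and S7 in turn bears O6; S7 has the formal positive charge and O6 the formal negative one. On the other partner, C1 carries an ethyl group and C5 carries the aldehyde group, with a double bond between C1 and C5.

As drawn, from left to right, this step is a 1,3-dipolar cycloaddition of a sulfine (a thiocarbonyl oxide) to an alkene.

What must change? Two bonds form, C4-C5 and O6-C1. C4-S7 drops to a single bond, and so does C5-C1. In the drawn product, C1, O6, S7, C4 and C5 make a ring of five atoms, with the ethyl group still on C1 and the aldehyde group still on C5.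

Which structures carry the numbers? The saddle point and the minima on both sides were optimised at B3LYP-D3(BJ)/def2-SVP. At the saddle point the reacting atoms form a ring of five atoms, and its shape is exo, with the aldehyde's carbonyl group s-trans to the reacting C5-C1 double bond. Every other level here is a single point on those geometries. How high is the barrier at each level, and how far does each lie from the value at the geometry's own level?

Throughout, energies are given in electronic energy at B3LYP-D3(BJ)/def2-SVP in the gas phase, unless something else is named, and a barrier is counted from the separated molecules. The count opens with an 8.2 kcal/mol barrier in electronic energy above the separated molecules at B3LYP-D3(BJ)/def2-SVP in the gas phase, the value at the geometry's own level. What does a different functional on the same basis set give? The calculation returns an 8.2 kcal/mol barrier in electronic energy above the separated molecules at PBE0-D3(BJ)/def2-SVP//B3LYP-D3(BJ)/def2-SVP in the gas phase. And with the basis set changed? That single point comes to an 18.1 kcal/mol barrier in electronic energy above the separated molecules at B3LYP-D3(BJ)/def2-TZVP//B3LYP-D3(BJ)/def2-SVP in the gas phase. What of a third functional on that basis set? Here the step has a 19.3 kcal/mol barrier in electronic energy above the separated molecules at M06-2X/def2-TZVP//B3LYP-D3(BJ)/def2-SVP in the gas phase. And the last level, with a basis set of its own? Its single point shows a 19.1 kcal/mol barrier in electronic energy above the separated molecules at B3LYP/6-31G(d)//B3LYP-D3(BJ)/def2-SVP in the gas phase.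

Now the two sides of the step, taken in the same order of levels. The opening entry is a -33.9 kcal/mol reaction energy in electronic energy between the separate, relaxed molecules of the two sides at B3LYP-D3(BJ)/def2-SVP in the gas phase. The next single point returns a -40.8 kcal/mol reaction energy in electronic energy between the separate, relaxed molecules of the two sides at PBE0-D3(BJ)/def2-SVP//B3LYP-D3(BJ)/def2-SVP in the gas phase. Then comes a -16.0 kcal/mol reaction energy in electronic energy between the separate, relaxed molecules of the two sides at B3LYP-D3(BJ)/def2-TZVP//B3LYP-D3(BJ)/def2-SVP in the gas phase. The step then shows a -27.7 kcal/mol reaction energy in electronic energy between the separate, relaxed molecules of the two sides at M06-2X/def2-TZVP//B3LYP-D3(BJ)/def2-SVP in the gas phase. The list closes with a -22.6 kcal/mol reaction energy in electronic energy between the separate, relaxed molecules of the two sides at B3LYP/6-31G(d)//B3LYP-D3(BJ)/def2-SVP in the gas phase.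

How far does each single point lie from the opening barrier? In the same order, going from B3LYP-D3(BJ)/def2-SVP to PBE0-D3(BJ)/def2-SVP//B3LYP-D3(BJ)/def2-SVP, in electronic energy in the gas phase, moves the barrier, counted from the separated molecules, by 0.0 kcal/mol, which counts as about the same. Next, going from B3LYP-D3(BJ)/def2-SVP to B3LYP-D3(BJ)/def2-TZVP//B3LYP-D3(BJ)/def2-SVP, in electronic energy in the gas phase, raises the barrier, counted from the separated molecules, by 9.9 kcal/mol. Then, going from B3LYP-D3(BJ)/def2-SVP to M06-2X/def2-TZVP//B3LYP-D3(BJ)/def2-SVP, in electronic energy in the gas phase, raises the barrier, counted from the separated molecules, by 11.1 kcal/mol. Finally, going from B3LYP-D3(BJ)/def2-SVP to B3LYP/6-31G(d)//B3LYP-D3(BJ)/def2-SVP, in electronic energy in the gas phase, raises the barrier, counted from the separated molecules, by 11.0 kcal/mol.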